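`Br[C:4]#[N+:7][O-:1].COC[CH:3]=[CH2:8]>>COC[C@H:3]1[O:1][N:7]=[C:4](Br)[CH2:8]1`

`[CH:4]#[N+:7][O-:1].COC[CH:3]=[CH2:8]>>COC[C@H:3]1[O:1][N:7]=[CH:4][CH2:8]1`

Taken from left to right as drawn, the one reaction is a 1,3-dipolar cycloaddition of a nitrile oxide to an alkene and so is the other.

The single change between the two structures is the group on C4: a bromine atom in the bromo member, a hydrogen atom in the hydrogen member. On the left-hand side of each reaction stand two molecules: a nitrile oxide, with the chain C4, N7, O1 and a triple bond C4-N7, and an alkene with its double bond C8-C3. On the right-hand side stands one molecule, built on a five-membered ring of O1, N7, C4, C8 and C3. Two bonds are new there: C4-C8 and O1-C3. The triple bond C4-N7 is lost, and a double bond joins these two atoms; C8-C3 drops to a single bond. The formal charges on N7 and O1 are gone. On both sides of each reaction the bromine or hydrogen atom stands directly on C4, an atom whose bonds change. On the right-hand side C4 is a ring atom.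

Which member has the lower, that is the more negative, reaction energy is said only for differences above 1.0 kcal/mol; only the level changes; the reaction energies stay electronic and in the gas phase; at neither level is a structure relaxed again: reactants and products stand as optimised at B3LYP-D3(BJ)/def2-SVP; right-hand side less left-hand side, taken between the separate, relaxed molecules of the two sides: that is either member's reaction energy. For the reaction energy at B3LYP/def2-SVP the calculation returns -48.2 kcal/mol for the bromo member and -41.0 kcal/mol for the hydrogen member: the bromo member is lower in reaction energy by 7.2 kcal/mol. The reaction energies at B3LYP-D3(BJ)/def2-SVP are -53.7 kcal/mol (the bromo member) and -46.3 kcal/mol (the hydrogen member), so that the bromo member lies 7.4 kcal/mol lower. Run the hydrogen member's reaction forwards and the bromo member's backwards, on paper: the energy of that exchange is the hydrogen member's reaction energy less the bromo member's. Between B3LYP/def2-SVP and B3LYP-D3(BJ)/def2-SVP the shifts in reaction energy are -5.5 kcal/mol for the bromo member, -5.3 kcal/mol for the hydrogen member; the difference was +7.2 kcal/mol and becomes +7.4 kcal/mol: a change of 0.2 kcal/mol. For this class the count runs over 865 pairs, which draw on 961 reactions: this change of level shifts a reaction energy by 7.4 kcal/mol and the difference within a pair by 0.6 kcal/mol, median sizes; in eight pairs out of ten the difference changes by at most 1.3 kcal/mol; a lower member is named at B3LYP/def2-SVP in 597 pairs; at B3LYP-D3(BJ)/def2-SVP that member stays lower in 528, gives way in 8, and the call is too close in 61; this pair is part of that count. Given a further pair from this class, take the difference at B3LYP-D3(BJ)/def2-SVP to be its value at B3LYP/def2-SVP: within 1.3 kcal/mol of that value eight times out of ten; of the 597 ranked pairs the ranking survives in 528; one reaction energy alone shifts by 7.4 kcal/mol in the median, at least double the 0.6 kcal/mol of a difference; agreement between the two settings is counted; the accuracy of either level is a separate matter. The rule, applied to this pair, misses by 0.2 kcal/mol, within the 1.3 kcal/mol allowed; and the bromo member keeps the lower reaction energy from B3LYP/def2-SVP to B3LYP-D3(BJ)/def2-SVP.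

How often such an estimate holds was counted on some computed cases of the class; for further cases it may hold less often.

On the same geometries the more reliable ωB97M-V/def2-TZVP gives reaction energies of -60.7 kcal/mol for the bromo member and -51.3 kcal/mol for the hydrogen member.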